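Look first at what sits on the reacting atoms. In `o1[cH:1][cH:6][cH:2][cH:7]1` the carbons C1 and C7 each flank the ring oxygen, and C6 and C2 lie between them in a ring of five atoms. In `C[C:3](C=O)=[CH2:9]` C9 is a plain methylene end, while C3 carries both a methyl group and the aldehyde group. Which bonds must change? C1-C9 forms and C7-C3 forms. C6-C2 rises to a double bond, while C9-C3 drops to a single bond. The product is `C[C@]1(C=O)C[C@H]2C=C[C@@H]1O2`, with the oxygen as a bridge. At the transition state the reacting atoms form a ring of six atoms, and its shape is endo, with the aldehyde group s-cis to the reacting C9-C3 double bond.

What would you say about the energies from the drawings alone? The forecaster reasoned that the aldehyde group makes the alkene a willing partner for the furan. It thought that the methyl group on C3 would act as the main brake on the C7-C3 bond. The forecaster argued that the furan would give up the stabilisation of its ring only reluctantly. The barrier was therefore expected to lie somewhat above that of an ordinary activated case. The forecaster judged that the quaternary carbon and the bridged frame would cancel a good part of the gain from the new bonds.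

Now you need a convention: the level is ωB97M-V/def2-TZVP//B3LYP-D3(BJ)/def2-SVP in the gas phase and the energies are given in electronic energy, unless something else is named; a barrier is counted from the separated molecules. For this saddle point the calculation finds a 21.6 kcal/mol barrier in electronic energy above the separated molecules at ωB97M-V/def2-TZVP//B3LYP-D3(BJ)/def2-SVP in the gas phase. On the height of the climb, the blind forecast of 20.0 kcal/mol for the barrier in electronic energy above the separated molecules at ωB97M-V/def2-TZVP//B3LYP-D3(BJ)/def2-SVP in the gas phase came out 1.6 kcal/mol too low, which counts as a hit. The blind forecast of -13.0 kcal/mol for the reaction energy in electronic energy between the separate, relaxed molecules of the two sides at ωB97M-V/def2-TZVP//B3LYP-D3(BJ)/def2-SVP in the gas phase came out 3.6 kcal/mol too low.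

How does the number move with the level? Keeping the structures of the saddle point and of the minima on both sides as B3LYP-D3(BJ)/def2-SVP gave them, the barrier in electronic energy above the separated molecules in the gas phase is 15.8 kcal/mol at B3LYP-D3(BJ)/def2-SVP, 14.7 kcal/mol at B3LYP-D3(BJ)/6-31G(d), 15.6 kcal/mol at PBE0-D3(BJ)/def2-TZVP, 18.9 kcal/mol at ωB97X-D/def2-SVP and 21.6 kcal/mol at ωB97M-V/def2-TZVP. Taking the shifts one at a time, in electronic energy in the gas phase, the change from B3LYP-D3(BJ)/def2-SVP to B3LYP-D3(BJ)/6-31G(d)//B3LYP-D3(BJ)/def2-SVP lowers the barrier, counted from the separated molecules, by 1.1 kcal/mol. Next, in electronic energy in the gas phase, the change from B3LYP-D3(BJ)/def2-SVP to PBE0-D3(BJ)/def2-TZVP//B3LYP-D3(BJ)/def2-SVP moves the barrier, counted from the separated molecules, by 0.2 kcal/mol, which counts as about the same. Then, in electronic energy in the gas phase, the change from B3LYP-D3(BJ)/def2-SVP to ωB97X-D/def2-SVP//B3LYP-D3(BJ)/def2-SVP raises the barrier, counted from the separated molecules, by 3.1 kcal/mol. And the medium? Going from the gas phase to the SMD (solvation model based on density) continuum model of toluene at B3LYP-D3(BJ)/def2-SVP, in electronic energy, moves the barrier, counted from the separated molecules, by 0.6 kcal/mol, which counts as about the same. For the other solvent, going from the gas phase to the SMD (solvation model based on density) continuum model of acetonitrile at B3LYP-D3(BJ)/def2-SVP, in electronic energy, lowers the barrier, counted from the separated molecules, by 1.1 kcal/mol.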